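In `C=[CH2:7].O=[CH:5][NH:9]O>>C=[CH:7][CH:5]=O.O[NH2:9]` the bonds to be made are C5-C7 and N9-H7, and the bonds to be broken are C7-H7 and N9-C5. The steps classed with this one are steps that start from two molecules, taken from a public data set and computed anew; they share one pattern of bonds with it: a carbon-carbon bond forms, a hydrogen-nitrogen bond forms, a carbon-hydrogen bond breaks and a carbon-nitrogen bond breaks. The class takes in which changing bonds share an atom and leaves out all else in a structure; in size the members go up to 10 non-hydrogen atoms. One reactant, `C=[CH2:7]`, is ethene: two carbons joined by a double bond, with C7 bearing H7 and one other hydrogen, and the second carbon a methylene end. The other reactant, `O=[CH:5][NH:9]O`, is formamide with a hydroxyl group on nitrogen: C5 carries a double bond to oxygen, one hydrogen and N9, and N9 carries one hydrogen and the hydroxyl oxygen. Both molecules are neutral and open-chain as drawn. H7 passes from C7 to N9, and C5, with its oxygen and its hydrogen, passes from N9 to C7. At the saddle point C5, C7, H7 and N9 form a ring of four atoms. New in the products are the carbon-carbon single bond of `C=[CH:7][CH:5]=O`, propenal, where C7 now bears the formyl carbon C5, and the N9-H7 bond of `[NH2:9]O`, hydroxylamine, where N9 now bears the former H7 in place of C5. Barriers from the separated molecules, in electronic energy, in the gas phase, on geometries optimised at B3LYP-D3(BJ)/def2-SVP. From B3LYP-D3(BJ)/def2-SVP to ωB97M-V/def2-TZVP this step's barrier goes from 64.3 kcal/mol to 69.0 kcal/mol: by +4.7 kcal/mol. Eight of ten of the 130 steps of its class computed alike show a move between +3.1 kcal/mol and +6.4 kcal/mol, with a median of +4.6 kcal/mol: this step lies inside that span. What carries over to a next step computed alike is the barrier at B3LYP-D3(BJ)/def2-SVP plus the class's median, with an allowance of 1.8 kcal/mol, as an estimate of the barrier at ωB97M-V/def2-TZVP: the sum lay that near in eight of ten or more of the steps counted. If nothing is added, this step's barrier at B3LYP-D3(BJ)/def2-SVP is 4.7 kcal/mol off the one at ωB97M-V/def2-TZVP; adding the median gives 68.9 kcal/mol and leaves 0.1 kcal/mol: within the allowance. This step is itself among the 130 steps counted.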